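`C=CC[N+:7](=[CH2:1])[O-:6].FC(F)(F)[CH:5]=[CH2:8]`

An allyl group sits on N7 and a trifluoromethyl group on C5 in the reaction `C=CC[N+:7](=[CH2:1])[O-:6].FC(F)(F)[CH:5]=[CH2:8]>>C=CC[N:7]1[CH2:1][CH2:8][C@H:5](C(F)(F)F)[O:6]1`. As drawn, from left to right, this step is a 1,3-dipolar cycloaddition of a nitrone to an alkene. The nitrone `C=CC[N+:7](=[CH2:1])[O-:6]` carries three reacting atoms in a row: the methylene carbon C1, the nitrogen N7 and the oxygen O6. C1 is doubly bonded to N7 and bears two hydrogens. N7 holds a formal positive charge and bears the allyl group as its third substituent; the terminal double bond of that group lies outside the labelled atoms and stands unchanged on both sides of the arrow. O6 is bonded to N7 alone and holds a formal negative charge. The alkene `FC(F)(F)[CH:5]=[CH2:8]` supplies two reacting atoms, C5 and C8, joined by a double bond. C8 is a methylene end with two hydrogens. C5 bears one hydrogen and the trifluoromethyl group, so the two ends of this double bond differ. Two bonds form: C1-C8 forms between the methylene carbon of the nitrone and the methylene end of the alkene, and O6-C5 forms between the oxygen and the carbon that bears the trifluoromethyl group. C1-N7 drops to a single bond, and C8-C5 drops to a single bond. At the saddle point the reacting atoms form a ring of five atoms, and the transition state is exo. The product `C=CC[N:7]1[CH2:1][CH2:8][C@H:5](C(F)(F)F)[O:6]1` contains a new saturated ring of five atoms, closed by the two new bonds, with N7 and O6 adjacent in it. N7 now bears no formal charge and keeps the allyl group, O6 bears no formal charge, and C5 is a stereocentre holding hydrogen, the trifluoromethyl group and O6. On geometries from B3LYP-D3(BJ)/def2-SVP throughout: electronic energies in the gas phase, with barriers from the separated molecules. From M06-2X/def2-TZVP to ωB97M-V/def2-TZVP this step's barrier goes from 9.2 kcal/mol to 8.8 kcal/mol: by -0.4 kcal/mol. The 299 steps of its class computed alike show -0.7 kcal/mol in the median for that change, eight of ten between -1.3 kcal/mol and -0.2 kcal/mol: this step lies inside that span. For a next step of this class computed alike: add the class's median to the barrier at M06-2X/def2-TZVP and allow for 0.6 kcal/mol: so near the sum came to the barrier at ωB97M-V/def2-TZVP in eight of ten or more of these steps. For this step the sum is 8.5 kcal/mol and the barrier at ωB97M-V/def2-TZVP 8.8 kcal/mol: 0.3 kcal/mol apart, within the allowance.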